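Let us start with what you can read off the drawing of `C/C(=C\N)[CH:5]1[N:9]=[CH:7]1`. There is a three-membered ring made of two carbons and one nitrogen. C5 is the saturated ring carbon, and it carries the side chain: an alkene carbon that bears a methyl group and is double-bonded to a carbon holding an amino group. C7 is the other ring carbon; it is drawn with a double bond to N9 and has only a hydrogen besides. N9 is bonded to both ring carbons.

What has to happen to reach `C/C(=C\N)[CH:5]=[N+:9]=[CH-:7]`? One bond breaks: C5-C7 is lost and the ring is open. In the product drawing N9 stands in the middle of a chain, with a formal positive charge and a double bond to each neighbour, and C7 carries the formal negative charge. C5-N9 rises to a double bond.

What would you expect from the structures alone? The forecaster reasoned that opening the small ring pays something back, while it expected the loss of a carbon-carbon single bond and the separation of charge to cost energy. It thought that the amino-bearing side chain would push electron density toward C5 and should thereby ease the climb. The forecaster argued that the bond would have to stretch a long way, and that the atoms around N9 would have to flatten toward a line, so the highest point should look like the opened chain. It pictured a single bond parting with a continuous shift of electrons, so no intermediate was expected.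

Now follow the path. Two conventions come along: barriers are counted from the minimum at the reactant end of the path; unless something else is named they are given in electronic energy, in the gas phase, at B3LYP-D3(BJ)/def2-SVP, and the bond orders are of Wiberg's kind, in the IAO basis.

Where do the ring carbons stand near the reactant end? 3% into the stretch of the path in which the bonds change, the electronic energy at B3LYP-D3(BJ)/def2-SVP in the gas phase stands at 11.3 kcal/mol above the minimum at the reactant end of the path; C5-C7 is 1.53 Å long (bond order 0.95).

Keep your eye on that same pair of carbons and go on to the top of the profile. 73% into that stretch the energy stands at 43.6 kcal/mol; C5-C7 is 1.96 Å long (bond order 0.47). This is the saddle point itself: the transition state comes at 73% of the stretch of the path in which the bonds change.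

How high is the climb, then? For the opening of the ring the calculation gives a barrier of 43.6 kcal/mol in electronic energy above the minimum at the reactant end of the path at B3LYP-D3(BJ)/def2-SVP in the gas phase. An energy evaluated on the same geometries yields a barrier of 47.5 kcal/mol in electronic energy above the minimum at the reactant end of the path at ωB97M-V/def2-TZVP//B3LYP-D3(BJ)/def2-SVP in the gas phase.

On the height, the blind forecast of 33.0 kcal/mol for the barrier in electronic energy above the minimum at the reactant end of the path at B3LYP-D3(BJ)/def2-SVP in the gas phase came out 10.6 kcal/mol too low. As to where the saddle point lies, the blind forecast that the transition state would be late holds: judged by how far the bond changes have come, the transition state is late. The forecast that the path would run in one stage holds: the path runs in one stage.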